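The structures as drawn are `C/[N:9]=[CH:8]/[O:3][C:1](=O)c1cccc([N+](=O)[O-])c1>>C[N:9]([CH:8]=[O:3])[C:1](=O)c1cccc([N+](=O)[O-])c1`. On the left, N9 carries a methyl group and a double bond to C8. C8 carries one hydrogen and O3. O3 is joined to C1, the carbonyl carbon of a benzoyl group whose ring bears a nitro group in the meta position. On the right, N9 carries the methyl group, the formyl carbon C8 and the benzoyl carbon C1. N9-C1 forms, O3-C1 breaks, C8-O3 rises to a double bond and C8-N9 drops to a single bond. As drawn, from left to right, this step is a Mumm rearrangement.

The forecaster pictured one concerted step with the nitrogen lone pair adding to C1 as O3 left. The forecaster reasoned that a cyclic transition state would cost energy. It reasoned that the nitro group would make C1 more open to attack and, mistakenly, that it would make the departing oxygen a better leaving group, though the nitro-bearing ring stays on C1 and is no part of the leaving group. It judged N9 a reasonably good nucleophile. The forecaster expected a downhill step with a carbon-oxygen double bond replacing a weaker carbon-nitrogen double bond. The forecaster thought that the nitrogen lone pair in the product would spread over two carbonyl groups. It also expected the loss of the ester group to offset part of that gain.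

For the energies that now come, the level is ωB97M-V/def2-TZVP//B3LYP-D3(BJ)/def2-SVP in the gas phase and the energies are given in electronic energy, unless something else is named; a barrier is counted from the reactant at its lowest located minimum. The step faces a barrier in electronic energy above the reactant at its lowest located minimum at ωB97M-V/def2-TZVP//B3LYP-D3(BJ)/def2-SVP in the gas phase that comes to 23.7 kcal/mol. As for the height of this climb, the blind forecast of 28.0 kcal/mol for the barrier in electronic energy above the reactant at its lowest located minimum at ωB97M-V/def2-TZVP//B3LYP-D3(BJ)/def2-SVP in the gas phase lies 4.3 kcal/mol over the calculated value.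

The same saddle point can be quoted in other kinds of energy. With zero-point energy included, the step has a barrier in electronic energy with zero-point energy above the reactant at its lowest located minimum at ωB97M-V/def2-TZVP//B3LYP-D3(BJ)/def2-SVP in the gas phase that comes to 22.7 kcal/mol. The enthalpy scale gives a barrier in enthalpy above the reactant at its lowest located minimum at ωB97M-V/def2-TZVP//B3LYP-D3(BJ)/def2-SVP in the gas phase that comes to 22.5 kcal/mol. The harmonic free-energy scale gives a barrier in free energy (harmonic, 1 M) above the reactant at its lowest located minimum at ωB97M-V/def2-TZVP//B3LYP-D3(BJ)/def2-SVP in the gas phase that comes to 23.2 kcal/mol. The treatment of low modes after Grimme places each vibration's entropy between that of a harmonic oscillator and that of a free rotor, closer to the rotor the softer the vibration, while zero-point energy and enthalpy stay harmonic. This treatment yields a barrier in free energy (low modes after Grimme, 1 M) above the reactant at its lowest located minimum at ωB97M-V/def2-TZVP//B3LYP-D3(BJ)/def2-SVP in the gas phase that comes to 23.1 kcal/mol.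

The geometries can also stay fixed while the method changes. Across these methods, the barrier in electronic energy above the reactant at its lowest located minimum in the gas phase, always with the saddle point and the minima on both sides as optimised at B3LYP-D3(BJ)/def2-SVP, comes to 22.2 kcal/mol at B3LYP-D3(BJ)/def2-SVP, 27.1 kcal/mol at M06-2X/6-31G(d), 21.9 kcal/mol at PBE0-D3(BJ)/def2-SVP, 23.7 kcal/mol at ωB97X-D/def2-TZVP and 23.7 kcal/mol at ωB97M-V/def2-TZVP. One method can then be set beside the one that produced the geometries. Set against B3LYP-D3(BJ)/def2-SVP, M06-2X/6-31G(d)//B3LYP-D3(BJ)/def2-SVP raises the barrier, counted from the reactant at its lowest located minimum, by 4.9 kcal/mol, both in electronic energy in the gas phase.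

Continuum solvent comes last. For acetonitrile, going from the gas phase to the SMD (solvation model based on density) continuum model of acetonitrile at B3LYP-D3(BJ)/def2-SVP, in electronic energy, lowers the barrier, counted from the reactant at its lowest located minimum, by 1.5 kcal/mol.

What remains is where the step leads. The path has a reaction energy in electronic energy between the minima at the two ends of the path at ωB97M-V/def2-TZVP//B3LYP-D3(BJ)/def2-SVP in the gas phase that comes to -15.6 kcal/mol. The separated molecules show a reaction energy in electronic energy between the separate, relaxed molecules of the two sides at ωB97M-V/def2-TZVP//B3LYP-D3(BJ)/def2-SVP in the gas phase that comes to -16.1 kcal/mol. The blind forecast of -18.0 kcal/mol for the reaction energy in electronic energy between the separate, relaxed molecules of the two sides at ωB97M-V/def2-TZVP//B3LYP-D3(BJ)/def2-SVP in the gas phase lies 1.9 kcal/mol under the calculated value and counts as a hit.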